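What does this boron-bearing ketone turn into, and which bonds are different on the product side?

Start with the groups on and next to the reacting atoms, in the reaction as drawn: `CC(=O)OC[C:7](=[O:8])[CH2:5][B:6]1OCCCO1>>CC(=O)OC[C:7]([O:8][B:6]1OCCCO1)=[CH2:5]`. As drawn, from left to right, this step is a 1,3-shift of boron from carbon to oxygen in an alpha-boryl ketone.

On the left stands a ketone. Its carbonyl carbon C7 carries the carbonyl oxygen O8 and two carbon neighbours. One neighbour is a methylene group that bears an acetate ester through its oxygen. The other neighbour is the methylene carbon C5, which holds two hydrogens and is bonded to the boron B6. Besides C5, B6 is bonded to two oxygens, and these belong to a ring. That ring is six-membered: one boron, two oxygens and three carbons.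

On the right stands an alkene with a methylene end. C5 is that end, with two hydrogens and C7 as its only other partner. C7 now carries O8 and the methylene group with the acetate ester. O8 is bonded to B6, and B6 is bonded to three oxygens and to no carbon.

The new bond on the product side is B6-O8, and B6-C5 is gone. C5-C7 rises to a double bond. C7-O8 drops to a single bond.

The geometries come from B3LYP-D3(BJ)/def2-SVP and stay the same at both levels; all energies are electronic energies in the gas phase; reaction energies are differences between the reactant and the product, each at its lowest located minimum. This step's reaction energy is -13.5 kcal/mol at M06-2X/def2-TZVP and -9.8 kcal/mol at ωB97M-V/def2-TZVP; that is a shift of +3.7 kcal/mol. Over 88 counted steps of this class, the shift has a median of +3.2 kcal/mol, eight of ten from +2.5 kcal/mol to +3.7 kcal/mol; this step, one of those counted, lies at the upper end of that span. As to a further step of the class, the reaction energy at ωB97M-V/def2-TZVP is estimated as the one at M06-2X/def2-TZVP plus 3.2 kcal/mol, give or take 0.7 kcal/mol, as far as that span reaches from the median; the margin is on the shift between the two levels alone, not on how accurate either level is. For this step the rule yields -13.5 kcal/mol plus 3.2 kcal/mol, that is -10.3 kcal/mol, where ωB97M-V/def2-TZVP gives -9.8 kcal/mol; the difference, 0.5 kcal/mol, is inside the margin; taken over unchanged, the value at M06-2X/def2-TZVP would lie 3.7 kcal/mol from the one at ωB97M-V/def2-TZVP.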